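Start with what is drawn: `COC(=O)[N-:8]/[N+:3](C)=[N:9]/C.C/[CH:5]=[CH:1]\C>>COC(=O)[N:8]1[N:3](C)[N:9](C)[C@H:5](C)[C@@H:1]1C`. What sits on the reacting atoms? N8 carries the ester group and the formal negative charge, N3 carries a methyl group and the formal positive charge, and N9 carries a methyl group of its own. On the other molecule, C1 and C5 each carry one methyl group. Partner A is `C/[N:9]=[N+:3](\C)[N-:8]C(=O)OC`, which bears N3, N8 and N9, and partner B is `C/[CH:5]=[CH:1]\C`, which bears C1 and C5. As drawn, from left to right, this step is a 1,3-dipolar cycloaddition of an azimine to an alkene.

Which bonds have to change? N9-C5 and N8-C1 are the two new bonds, and they close the ring of the product. That ring holds five atoms: N8, N3, N9, C5 and C1. N9-N3 drops to a single bond, and C5-C1 drops to a single bond.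

Now, what would you predict from the drawing alone? The forecaster reasoned that the ester group should pull electron density away from N8 and leave it the less nucleophilic end. It expected N9 to keep its lone-pair character and be the more nucleophilic end. The forecaster concluded that N9-C5 should be further along than N8-C1 at the transition state, with N9-C5 the shorter of the two distances. For the barrier, the forecaster reasoned that the two methyl groups on the alkene should hinder approach and that the ester group should lower the reactivity of one end.

So what does the transition state look like? The reacting atoms form a ring of five atoms there, and the arrangement is endo. The optimised structure has 2.19 Å for N9-C5 and 2.15 Å for N8-C1 at the transition state. For the distance at the methyl-bearing end, the forecast of 2.15 Å for N9-C5 was 0.04 Å too short, which counts as a hit. The forecast of 2.35 Å for N8-C1 was 0.20 Å too long.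

How far has each bond come? To answer that, note that the charges are IAO charges and the bond orders are of Wiberg's kind, in the IAO basis, at B3LYP-D3(BJ)/def2-SVP. The calculation finds a bond order of 0.37 for N9-C5 at the transition state and a bond order of 0.34 for N8-C1. N9-C5 has covered 37% of the way to its product bond order, and N8-C1 has covered 36% of the way to its product bond order. The blind forecast that N9-C5 would be further along than N8-C1 at the transition state does not hold: at the transition state, N9-C5 and N8-C1 are about equally far along. The old framework keeps a bond order of 1.32 for N9-N3 at the transition state, a bond order of 1.20 for N3-N8 and a bond order of 1.48 for C5-C1. And where does this point lie on the path? The transition state is early. Along the path N9-C5 and N8-C1 change together, and along the path the bonds change in one stage.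

Which partner gives electrons? Here, partner B has given up 0.09 e of charge at the transition state, and partner A has taken up 0.09 e of charge at the transition state. Look at the orbitals too: the gap from the HOMO of partner B to the LUMO of partner A at B3LYP-D3(BJ)/def2-SVP, 5.3 eV, is smaller than the gap from the HOMO of partner A to the LUMO of partner B at B3LYP-D3(BJ)/def2-SVP, 6.9 eV.

How high is the climb, then? You need the convention for that: the level is B3LYP-D3(BJ)/def2-TZVP//B3LYP-D3(BJ)/def2-SVP in the gas phase and the energies are given in electronic energy, unless something else is named; a barrier is counted from the separated molecules. The calculation arrives at a barrier of 12.0 kcal/mol in electronic energy above the separated molecules at B3LYP-D3(BJ)/def2-TZVP//B3LYP-D3(BJ)/def2-SVP in the gas phase. On this height, the blind forecast of 17.0 kcal/mol for the barrier in electronic energy above the separated molecules at B3LYP-D3(BJ)/def2-TZVP//B3LYP-D3(BJ)/def2-SVP in the gas phase was 5.0 kcal/mol too high. What does it cost to bend each partner into shape? The electronic distortion energy of partner A at B3LYP-D3(BJ)/def2-SVP in the gas phase, 13.9 kcal/mol, is larger than that of partner B, 9.3 kcal/mol. The 13.9 kcal/mol of electronic energy to distort partner A, the 9.3 kcal/mol of electronic energy to distort partner B and the electronic interaction energy of -16.9 kcal/mol between them add up to the barrier of 6.3 kcal/mol in electronic energy above the separated molecules at B3LYP-D3(BJ)/def2-SVP in the gas phase.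

Where does the step end? It ends at the ring `COC(=O)N1[C@@H](C)[C@@H](C)N(C)N1C`, with a reaction energy in electronic energy between the separate, relaxed molecules of the two sides at B3LYP-D3(BJ)/def2-TZVP//B3LYP-D3(BJ)/def2-SVP in the gas phase that comes to -31.6 kcal/mol. With the geometries unchanged, a better level, ωB97M-V/def2-TZVP, gives this step a barrier of 13.1 kcal/mol and a reaction energy of -43.3 kcal/mol.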